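Groups on the reacting atoms: in `Brc1ccc([C:2]#[N+:8][CH2-:5])cc1.CCC[C:9]#[N:7]>>CCC[C:9]1=[N:7][CH2:5][N:8]=[C:2]1c1ccc(Br)cc1` a para-bromophenyl ring sits on C2 and an unbranched propyl chain sits on C9. The step drawn here, read from left to right, is a 1,3-dipolar cycloaddition of a nitrile ylide to a cyano group.

Take the ylide, `[CH2-:5][N+:8]#[C:2]c1ccc(Br)cc1`, atom by atom. Its three-atom chain runs C2, N8, C5. C2 carries the aryl ring and no hydrogen, and it is triple-bonded to N8. N8 bears the formal plus charge. C5 is a methylene end: two hydrogens and the formal minus charge. Note to self: the bromine stands opposite C2 on the aryl ring.

The second molecule, `CCC[C:9]#[N:7]`, brings two atoms to the step. C9 is the carbon of the cyano group, with the propyl chain on it. N7 is the terminal nitrogen, with nothing on it apart from its triple bond to C9. Neither atom has a formal charge.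

Two bonds form. C2-C9 forms between the aryl-bearing end of the ylide and the carbon of the cyano group. C5-N7 forms between the methylene end and the nitrogen of the cyano group. C9-N7 is drawn triple on the left and double on the right. The triple bond at the aryl-bearing end of the ylide is also drawn double on the right.

The product is neutral, and what is new in it is a five-membered ring of three carbons and two nitrogens. C5 now sits between two ring nitrogens, and C2 and C9 are neighbouring ring carbons, each double-bonded to a nitrogen.

The two barriers are taken from the separated molecules; one level serves throughout, B3LYP-D3(BJ)/def2-SVP, for geometries and harmonic frequencies too; free energies are for ideal gases at 1 atm each, 298.15 K; in this class two molecules meet at the saddle point. Three terms lead from the electronic barrier to the free energy of activation: zero-point energy, thermal enthalpy, and minus the temperature times the entropy, each as a change. +13.3 kcal/mol: that is the correction of this step, whose barrier is 5.8 kcal/mol in electronic energy and 19.1 kcal/mol in free energy. By itself the entropy term is +12.5 kcal/mol: two molecules that moved freely are one unit at the saddle point, and that motion is now vibration. Among 34 steps of this class the correction runs from +12.7 kcal/mol to +14.2 kcal/mol in four cases of five, with +13.3 kcal/mol as its median; the step told here lies inside that range. A margin of 0.9 kcal/mol around the electronic barrier plus 13.3 kcal/mol took in at least four in five of these steps: keep it for a further step. For this step the sum is 19.1 kcal/mol, the computed barrier 19.1 kcal/mol: a gap of 0.0 kcal/mol, inside the margin.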